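The first thought on seeing `CC[S-:1].CC(C)C[S@@+:7](C)[CH3:6]>>CC[S:1][CH3:6].CC(C)C[S:7]C` would be that an anion meets a cation here and that two neutral molecules should leave the encounter. As drawn, from left to right, this step is a bimolecular nucleophilic substitution at an onium salt by an anion. Partner A is `CC[S-:1]`, which bears S1, and partner B is `CC(C)C[S+:7](C)[CH3:6]`, which bears C6 and S7. Read off the drawing, S1 carries an ethyl group and the formal negative charge. S7 carries the formal positive charge and three carbon groups: an isobutyl group, a methyl group that stays on it, and the methyl carbon C6 that moves. The bond S1-C6 forms and C6-S7 breaks, so C6 passes from one sulfur to the other in the same step. The ethyl group stays on S1, and the isobutyl group stays on S7 beside the second methyl group.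

From these structures the forecaster reasoned that turning an anion and a cation into two neutral molecules should release a great deal of energy. A step that releases so much should pass through an early transition state. The forecaster reasoned that the methyl carbon should be open to attack from the back. The ethyl group on S1 should not obstruct the approach, and the groups on S7 should do little beyond shielding it slightly. Sulfur should be a soft and polarizable attacker at one end; it should also be a soft leaving group at the other end, where it would depart as a neutral molecule from a positive centre. The forecaster concluded that these features should all lower the barrier counted from the complex of the two partners. At the transition state S1-C6 should still be long, with the methyl group moved only part of the way toward S1. C6-S7 should be stretched only moderately beyond its normal length. The forecaster pictured a reactant-like geometry, and it judged this geometry to go with an early transition state.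

What does the calculation find? The path runs in one stage. How far do the two bonds reach at the saddle point? For the bond that breaks, the calculation has a C6-S7 distance of 1.81 Å at the reactant end of the path and a C6-S7 distance of 2.23 Å at the transition state. The forecast of 2.30 Å for C6-S7 is 0.07 Å longer than the calculated value and counts as a hit. The bond that forms shows an S1-C6 distance of 1.82 Å at the product end of the path and an S1-C6 distance of 2.57 Å at the transition state. The forecast of 2.50 Å for S1-C6 is 0.07 Å shorter than the calculated value and counts as a hit.

How much energy is at stake, and how high is the pass between the two ends? Unless the sentence names something else, read every energy as electronic energy at ωB97X-D/def2-TZVP on geometries from B3LYP-D3(BJ)/ma-def2-SVP (with p functions on hydrogen) in a conductor-like polarizable continuum model of acetonitrile and every barrier as measured from the complex of the two partners; the geometries were optimised in that medium too. The step carries a reaction energy of -27.2 kcal/mol between the minima at the two ends of the path, in electronic energy at ωB97X-D/def2-TZVP//B3LYP-D3(BJ)/ma-def2-SVP (with p functions on hydrogen) in a conductor-like polarizable continuum model of acetonitrile. The frontier orbitals come next, with the HOMO of partner A at -4.9 eV at B3LYP-D3(BJ)/ma-def2-SVP (with p functions on hydrogen) beside the LUMO of partner B at -0.4 eV at B3LYP-D3(BJ)/ma-def2-SVP (with p functions on hydrogen). The gap from the HOMO of partner A to the LUMO of partner B at B3LYP-D3(BJ)/ma-def2-SVP (with p functions on hydrogen), 4.6 eV, is smaller than the gap from the HOMO of partner B to the LUMO of partner A at B3LYP-D3(BJ)/ma-def2-SVP (with p functions on hydrogen), 9.7 eV. What does it cost to bring the two partners into the shape they have at the saddle point? The electronic distortion energy of partner A at B3LYP-D3(BJ)/ma-def2-SVP (with p functions on hydrogen) in a conductor-like polarizable continuum model of acetonitrile, 0.1 kcal/mol, is smaller than that of partner B, 20.5 kcal/mol. That cost meets an electronic interaction energy of -12.0 kcal/mol between the two distorted partners at the transition state at B3LYP-D3(BJ)/ma-def2-SVP (with p functions on hydrogen) in a conductor-like polarizable continuum model of acetonitrile. The height of the pass itself comes next. With the saddle point and the minima on both sides kept as optimised at B3LYP-D3(BJ)/ma-def2-SVP (with p functions on hydrogen), the barrier in electronic energy above the complex of the two partners in a conductor-like polarizable continuum model of acetonitrile comes to 15.0 kcal/mol at B3LYP-D3(BJ)/ma-def2-SVP (with p functions on hydrogen), 19.4 kcal/mol at M06-2X/def2-TZVP, 17.8 kcal/mol at PBE0-D3(BJ)/def2-TZVP, 20.9 kcal/mol at ωB97M-V/def2-TZVP and 20.9 kcal/mol at ωB97X-D/def2-TZVP. The blind forecast of 10.0 kcal/mol for the barrier in electronic energy above the complex of the two partners at ωB97X-D/def2-TZVP//B3LYP-D3(BJ)/ma-def2-SVP (with p functions on hydrogen) in a conductor-like polarizable continuum model of acetonitrile lies 10.9 kcal/mol under the calculated value.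

The remaining question is where the saddle point stands between the two ends, and the atoms and the bonds can both speak to it. The charges are IAO charges and the bond orders are of Wiberg's kind, in the IAO basis, at B3LYP-D3(BJ)/ma-def2-SVP (with p functions on hydrogen). What happens to the charges on the three reacting atoms? The attacking sulfur S1 carries a charge of -0.84 e on S1 at the reactant end of the path and a charge of -0.60 e on S1 at the transition state. The methyl carbon C6 carries a charge of -0.48 e on C6 at the reactant end of the path and a charge of -0.35 e on C6 at the transition state. The departing sulfur S7 carries a charge of 0.72 e on S7 at the reactant end of the path and a charge of 0.39 e on S7 at the transition state. The two changing bonds then appear as S1-C6 with a bond order of 0.40 and C6-S7 with a bond order of 0.54. S1-C6 has made 39% of its change in bond order, and C6-S7 has made 45% of its change in bond order. On average the two forming and breaking bonds stand at 42% of their change in bond order, with a synchronicity of 0.92 at the transition state. The blind forecast that the transition state would be early does not hold: the transition state is central.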